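`CC(=O)[CH:9]=[N+:1]=[N-:2].C[C:6](C)=[N:7]C(F)(F)F`

The bonds to be made are C9-C6 and N2-N7, and the reaction as drawn is `CC(=O)[CH:9]=[N+:1]=[N-:2].C[C:6](C)=[N:7]C(F)(F)F>>CC(=O)[C@@H:9]1[N:1]=[N:2][N:7](C(F)(F)F)[C:6]1(C)C`. No bond breaks outright: every atom of the two starting molecules is still present in the product, and the remaining changes are changes of bond order. As drawn, from left to right, this step is a 1,3-dipolar cycloaddition of a diazo compound to an imine.

The diazo compound, `CC(=O)[CH:9]=[N+:1]=[N-:2]`, holds a chain of three atoms: C9, N1 and N2. C9 carries one hydrogen and an acetyl group, whose carbonyl carbon is joined directly to C9. C9 is drawn with a double bond to N1, and N1 with a double bond to the terminal N2; N1 bears the formal positive charge and N2 the formal negative charge. The imine, `C[C:6](C)=[N:7]C(F)(F)F`, has its double bond between C6 and N7. C6 carries two methyl groups and no hydrogen, and N7 carries a trifluoromethyl group.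

C9-C6 forms between the carbon end of the diazo chain and the imine carbon, and N2-N7 forms between the terminal nitrogen and the imine nitrogen. C9-N1 drops to a single bond, and C6-N7 drops to a single bond. N1-N2 is drawn as a double bond on both sides of the arrow.

The product holds a new ring of five atoms, C9, N1, N2, N7 and C6, with three nitrogens in a row and no formal charges. In it, C9 is a stereocentre bearing the acetyl group and one hydrogen, C6 bears its two methyl groups between C9 and N7, and N7 bears the trifluoromethyl group.

Electronic energies in the gas phase, barriers from the separated molecules; both levels on geometries from B3LYP-D3(BJ)/def2-SVP. This step's barrier reads 17.8 kcal/mol at B3LYP-D3(BJ)/def2-SVP and 22.7 kcal/mol at B3LYP-D3(BJ)/def2-TZVP, a move by +4.9 kcal/mol. In its class, 54 steps computed alike, the same change comes to +3.3 kcal/mol in the median and to between +2.3 kcal/mol and +4.9 kcal/mol in eight of ten: this step lies at the upper edge of that span. In eight of ten or more of these steps the class's median, added to the barrier at B3LYP-D3(BJ)/def2-SVP, gave the barrier at B3LYP-D3(BJ)/def2-TZVP to within 1.6 kcal/mol: on a next step of the class computed alike allow for that much. For this step the sum is 21.1 kcal/mol and the barrier at B3LYP-D3(BJ)/def2-TZVP 22.7 kcal/mol: 1.6 kcal/mol apart, within the allowance; without the median added the miss is 4.9 kcal/mol; this step is one of the 54 steps counted.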